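Let us put the step on the board: `C=C([C@H]1[C@@H]2C=C(C)C(=O)C[C@@H]2[C@@H](C)C[C@@H]1OC(=O)/C(C)=C\C)[C@@:4](OCC(F)(F)F)([O-:2])[NH2+:6]CCC.c1cc[nH:7][c:8](=[O:10])c1>>C=C([C@H]1[C@@H]2C=C(C)C(=O)C[C@@H]2[C@@H](C)C[C@@H]1OC(=O)/C(C)=C\C)[C@@:4](OCC(F)(F)F)([OH:2])[NH:6]CCC.c1cc[n:7][c:8]([OH:10])c1`. The forecaster thought that two charges held across one carbon would be very costly with nothing to screen them. The change drawn is a proton relay via 2-pyridone that turns a zwitterionic tetrahedral adduct into the neutral form.

Let us stay with the drawing for a moment. C4 bears O2 with a negative charge and N6 with a positive one, and on the right-hand side both atoms are neutral. Two bonds form, O2-H7 and H6-O10, and two break, N6-H6 and N7-H7. The drawing gives us four bonds to watch, and we keep them in two pairs, each pair sharing one hydrogen. So much for the drawing.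

The forecaster assumed that the pyridone would bridge the two charged sites. The forecaster reasoned that neutralising both charges should release a great deal of energy. It reasoned that this should hold even after paying for the less favourable form of the pyridone. The forecaster inferred a figure for the barrier from that driving force. The forecaster expected O2 to pull H7 first because it should be the most basic site. So N7-H7 should be clearly stretched beyond its normal length. The forecaster expected H6 to move second. The forecaster reasoned that O10 should grow more basic as the pyridone gained negative character. That would draw H6 off N6, and the forming H6-O10 bond should be long at the saddle point. The forecaster concluded with a figure for each of these two lengths.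

We leave the drawing and ask what the calculation has to say. We turn to the energies: barriers start from the path's first minimum, as gas-phase electronic energy, unless noted; at the reactant end the molecules form one complex. OrbMol v2 (a neural network potential) supplied geometries and energies. Over the whole step we have a reaction energy of -4.2 kcal/mol between the two end minima, the products lying together as one complex. How high is the saddle point? The computation returns a barrier of 4.7 kcal/mol, and the blind guess of 3.0 kcal/mol for the barrier proved 1.7 kcal/mol too low. The barrier rests on one starting conformer.

Now the geometry of the saddle point. GFN2-xTB supplied the bond orders, of Wiberg's kind. At C4 we read C4-O2 with a bond order of 1.12 at the saddle point and C4-N6 with a bond order of 0.83, and in the pyridone ring O10-C8 with a bond order of 1.36.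

We take the pair around H7. Here we find O2-H7 with a bond order of 0.50 and N7-H7 with a bond order of 0.36. On the oxygen side we set O2-H7 measuring 0.99 Å at the end of the path beside O2-H7 at 1.15 Å in the transition structure. For N7 and H7 we have N7-H7 measuring 1.05 Å at the reactant end of the path. Beside it goes N7-H7 measuring 1.35 Å at the saddle point, and the forecast of 1.30 Å for N7-H7 turned out 0.05 Å too short.

Then the pair around H6. Here we find N6-H6 with a bond order of 0.66 and H6-O10 with a bond order of 0.22. On the nitrogen side we set N6-H6 measuring 1.04 Å at the start of the path beside N6-H6 at 1.12 Å in the transition state. For O10 and H6 we have H6-O10 of length 1.00 Å at the end of the path. Beside it goes H6-O10 measuring 1.45 Å in the transition structure, and the guess of 1.40 Å for H6-O10 was 0.05 Å too short. The potential imitates ωB97M-V in def2-TZVPD. A fit to DFT on steps of this kind lowered the energy of the saddle point by three tenths of a kcal/mol.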